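`CO[C:3]1=[C:4](F)[CH2:1][S:2](=O)(=O)[CH2:6]1>>CO[C:3]([C:4](F)=[CH2:1])=[CH2:6].O=[S:2]=O`

`CO[C:3]1=[C:4](C=O)[CH2:1][S:2](=O)(=O)[CH2:6]1>>CO[C:3]([C:4](C=O)=[CH2:1])=[CH2:6].O=[S:2]=O`

Read from left to right, both reactions drawn here are of one class: each is a cheletropic loss of sulfur dioxide from a 3-sulfolene to a diene.

The single change between the two structures is the group on C4: a fluorine atom in the fluoro member, a formyl group in the formyl member. Each reactant is a five-membered cyclic sulfone whose ring holds four carbon atoms and one sulfur atom. S2 bears two oxygen atoms and stands between the methylene carbons C1 and C6. C3 and C4 share the ring double bond, and C3 carries a methoxy group. In both reactions C1-S2 and C6-S2 break, so the ring opens and S2 leaves with its two oxygen atoms as sulfur dioxide. No bond forms between atoms that are unbonded in the reactant. C1-C4 rises to a double bond, C3-C6 rises to a double bond, and C4-C3 drops to a single bond. The changed group stands on an atom of the ring double bond. That atom, C4, holds no bond to S2 and lies next to C1, one of the two carbons that part from sulfur. The other product is an open-chain diene that keeps the methoxy group on C3 and the changed group on C4, with C1 and C6 as its two methylene ends.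

The geometries come from B3LYP-D3(BJ)/def2-SVP for both levels; the barriers are given in electronic energy, in the gas phase; either member's barrier starts from the reactant at its lowest located minimum; which barrier is the lower is said only for gaps over 1.0 kcal/mol.

The fluoro member comes to a barrier of 30.7 kcal/mol at M06-2X/def2-TZVP, the formyl member to one of 31.7 kcal/mol; at 1.0 kcal/mol apart the two are too close to call.

For the fluoro member the barrier at ωB97M-V/def2-TZVP is 32.4 kcal/mol, for the formyl member it is 33.6 kcal/mol: the fluoro member has the lower barrier, by 1.2 kcal/mol.

Set against M06-2X/def2-TZVP, ωB97M-V/def2-TZVP moves the fluoro member's barrier by +1.7 kcal/mol and the formyl member's by +1.9 kcal/mol; taken as the formyl member's barrier less the fluoro member's, the gap is +1.0 kcal/mol at M06-2X/def2-TZVP and +1.2 kcal/mol at ωB97M-V/def2-TZVP, a move of 0.2 kcal/mol.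

Among 438 counted pairs that 294 reactions of the class form, by size, the median move is 2.1 kcal/mol for a barrier and 0.2 kcal/mol for a gap, and eight gaps of ten move by 0.4 kcal/mol or less; of the 280 pairs whose gap is called at M06-2X/def2-TZVP, the order at ωB97M-V/def2-TZVP is the same in 267, the reverse in none and too close to call in 13; this pair is one of those counted.

Should a further pair of this class come up, the estimate of the gap at ωB97M-V/def2-TZVP is the gap at M06-2X/def2-TZVP, to within 0.4 kcal/mol in eight cases of ten; the barriers themselves move at least twice as far: 2.1 kcal/mol in the median against 0.2 kcal/mol; none of these numbers says how accurate either level is.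

For this pair the gap's move is 0.2 kcal/mol: within the 0.4 kcal/mol that covers eight cases of ten; too close to call at M06-2X/def2-TZVP, the pair's order is called at ωB97M-V/def2-TZVP: the fluoro member has the lower barrier.

How often such an estimate holds was counted on some computed cases of the class; for further cases it may hold less often.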